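In the step `C[C@@H:1]1[CH2:4][C:7](CC#N)=[N:2]1>>C/[CH:1]=[N:2]\[C:7](CC#N)=[CH2:4]`, how far has C4-C1 stretched at the top of the path, and how high is that top? The step drawn here, read from left to right, is a four-electron ring opening of a 1-azetine. The drawn reactant holds a ring of four atoms: C1, C4, C7 and N2. C1 carries a methyl group and one hydrogen, C4 is a methylene carbon, and C7 carries the cyanomethyl group and is doubly bonded to N2. The drawn product is an open chain of the same four atoms, running from C1 through N2 and C7 to C4, with the methyl group still on C1 and the cyanomethyl group still on C7. One bond breaks: C4-C1. No new bond forms between atoms that were apart. The rest is a shift of bond order around the ring: C4-C7 rises to a double bond, N2-C1 rises to a double bond, and C7-N2 drops to a single bond. Both substituents stand on reacting atoms: the methyl group on one end of the breaking bond, the cyanomethyl group on C7, which is bonded to both C4 and N2. Three questions arise from the drawing. How does the stretching of C4-C1 relate to the shift in the three other bonds? Does charge gather on either end of the breaking bond? Does the path pass through any stop between ring and chain?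

The calculated path begins with C4-C1 at 1.56 Å at the reactant end of the path and passes through C4-C1 at 2.16 Å at the transition state. The charges are IAO charges and the bond orders are of Wiberg's kind, in the IAO basis, at B3LYP-D3(BJ)/def2-SVP. At that geometry the calculation finds a C4-C1 bond order of 0.54 at the transition state, and C4-C1 stands at 46% of its change in bond order. The three other bonds show a C4-C7 bond order of 1.34, an N2-C1 bond order of 1.34 and a C7-N2 bond order of 1.54. Where on the path does this structure lie? The saddle point is central.

Now the charges on the two carbons of the breaking bond. On the methylene carbon the calculation shows C4 with a charge of -0.30 e at the reactant end of the path, and then C4 with a charge of -0.37 e at the transition state. On the carbon bearing the methyl group it shows C1 with a charge of 0.03 e at the reactant end of the path, and then C1 with a charge of 0.09 e at the transition state. Is there any stop along the way? The path runs in one stage.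

That leaves the height of the path and the place where it ends. Barriers are counted from the reactant at its lowest located minimum; unless something else is named they are given in electronic energy, in the gas phase, at ωB97M-V/def2-TZVP//B3LYP-D3(BJ)/def2-SVP. For this step the calculation gives a 42.0 kcal/mol barrier in electronic energy above the reactant at its lowest located minimum at ωB97M-V/def2-TZVP//B3LYP-D3(BJ)/def2-SVP in the gas phase. Where does the step end? The calculation closes it with a -1.9 kcal/mol reaction energy in electronic energy between the separate, relaxed molecules of the two sides at ωB97M-V/def2-TZVP//B3LYP-D3(BJ)/def2-SVP in the gas phase.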